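Student: In `C[C@@H:7](CO)[NH:4][CH:3]=[O:6]`, how does the carbon C7 get from the nitrogen onto the oxygen, and what happens to the bonds on the way?

Tutor: Begin with the bonds that have to be made and broken. C7-O6 forms, and C7-N4 breaks. Those are the two changes that the drawn structures demand. With labels the reactant is `C[C@@H:7](CO)[NH:4][CH:3]=[O:6]`. C7 is the stereocentre; it carries a methyl group, a hydroxymethyl group and the nitrogen N4. N4 is bonded to the formyl carbon C3, and C3 carries the oxygen O6 by a double bond. The product is `[H]/[N:4]=[CH:3]/[O:6][C@@H:7](C)CO`. There C7 sits on O6, and N4 keeps its hydrogen. Two further bonds take part in the drawing. N4-C3 rises to a double bond. C3-O6 drops to a single bond.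

Count the atoms that take part: C7, N4, C3 and O6. They close a ring of four atoms at the transition state, so C7 travels from one end of the three-atom chain of nitrogen, carbon and oxygen to the other end while that chain stays whole.

Three questions are open, and I will leave them open until the path itself speaks. How high is the climb? Where on the path does the transition state lie? Do C7-N4 and C7-O6 change together, or one after the other?

Two conventions come in here, since we will need energies and bond orders from now on. In everything below, the level is B3LYP-D3(BJ)/def2-SVP in the gas phase and the energies are given in electronic energy, unless something else is named; a barrier is counted from the minimum at the reactant end of the path. Also, the bond orders are of Wiberg's kind, in the IAO basis.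

Now walk along the path from the reactant end. Keep your eye on C7 and on its two distances, the one to N4 and the one to O6. The calculation gives that at 3% of the stretch of the path in which the bonds change the electronic energy at B3LYP-D3(BJ)/def2-SVP in the gas phase is 23.1 kcal/mol above the minimum at the reactant end of the path, with C7-O6 at 2.49 Å (bond order 0.02), C7-N4 at 1.71 Å (0.85).

Next, look for the top of the path, where C7 stands between its two partners. According to the calculation, the transition state comes at 50% of the stretch of the path in which the bonds change. At that place the calculation gives that at 50% of the stretch of the path in which the bonds change the electronic energy at B3LYP-D3(BJ)/def2-SVP in the gas phase is 68.7 kcal/mol above the minimum at the reactant end of the path, with C7-O6 at 2.27 Å (bond order 0.31), C7-N4 at 2.39 Å (0.26).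

That brings us to the height of the climb. The calculation gives a 68.7 kcal/mol barrier in electronic energy above the minimum at the reactant end of the path at B3LYP-D3(BJ)/def2-SVP in the gas phase. On the same geometries a second method gives a 70.3 kcal/mol barrier in electronic energy above the minimum at the reactant end of the path at ωB97M-V/def2-TZVP//B3LYP-D3(BJ)/def2-SVP in the gas phase.

Then go on to the product end of the stretch and read the same two distances around C7 again. The calculation gives that at 100% of the stretch of the path in which the bonds change the electronic energy at B3LYP-D3(BJ)/def2-SVP in the gas phase is 35.8 kcal/mol above the minimum at the reactant end of the path, with C7-O6 at 1.64 Å (bond order 0.80), C7-N4 at 2.68 Å (0.01).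

One question remains, the one on the sequence of the two bonds at C7. A useful mark for each bond is the place where its change reaches the midpoint. By the calculation, C7-N4 is half changed at 35% of the stretch of the path in which the bonds change, while C7-O6 is half changed at 60% of that stretch. As for the sequence, along the path C7-O6 lags behind C7-N4.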